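Which bonds have to be made and broken in `C[C:4]1(C)[O:6][CH:2]=[C:8]1Cl>>C[C:4](C)=[C:8](Cl)[CH:2]=[O:6]`? Read the labels on both sides and you find one bond that breaks, O6-C4, and none that forms. As drawn, from left to right, this step is a four-electron ring opening of a 2H-oxete.

Start with the reactant, `C[C:4]1(C)[O:6][CH:2]=[C:8]1Cl`. What is it? It is a four-membered ring of one oxygen and three carbons. Walk round it with me: C4 is bonded to O6, O6 to C2, C2 to C8 through the double bond, and C8 back to C4. You can see that O6 has two different carbon neighbours: C2 belongs to the double bond, and C4 is saturated.

Now, what does each of these atoms carry? C4 bears two methyl groups, and these with its two ring bonds use up all four of its valences. C2 bears one hydrogen. C8 bears a chlorine atom. O6 has nothing beyond its two ring bonds. So the bond that has to break runs from the ring oxygen to the carbon with the two methyl groups, and the chlorine stands on the other carbon bonded to C4.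

Next, the product, `C[C:4](C)=[C:8](Cl)[CH:2]=[O:6]`. What do you see here? An open chain, running O6, C2, C8, C4, with no ring left. The end of the chain at O6 is an aldehyde group, and C2 still has its hydrogen. The other end is a carbon-carbon double bond, with the two methyl groups still on C4. C8 stands between the two double bonds and still holds the chlorine. No atom arrives or leaves, and no hydrogen moves from one atom to another.

What becomes of the other bonds of the ring? Compare the two drawings bond by bond. O6-C2 rises to a double bond. C8-C4 rises to a double bond as well. C2-C8 drops to a single bond. The reactant has one double bond as drawn, and the product has two.

That is the whole change in the drawn structures. Now for the path between them: how high is the climb, and how far has the breaking bond come at the saddle point?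

At B3LYP-D3(BJ)/def2-SVP in the gas phase: electronic energies, counted from the minimum at the reactant end of the path; a bond's progress is the share made of its change in Wiberg bond order between the path's two ends. The step has a barrier of 24.6 kcal/mol and a reaction energy of -27.1 kcal/mol. At the saddle point O6-C4 measures 2.07 Å (bond order 0.43). There the breaking bond has come 55% of its way; in its class, 237 steps computed alike, the median is 49% and eight of ten lie between 45% and 58%: this step lies inside that span. Up to a reaction energy of -27.4 kcal/mol, their median, these steps make up the more downhill half, with saddle points at a median of 48%; the other half at 51%: 3 points apart, the more downhill half the less far along, but step by step the tie is weak (a correlation of +0.34 between reaction energy and progress; under +0.50): in this class the two halves do not part clearly; this step is of the less downhill half. Three classes, computed alike and ordered by their median reaction energies, each with that median and, behind it, the median of how far the bonds have come at its saddle points: a retro-Diels-Alder loss of dinitrogen from the bicyclic adduct of an azine and an alkene, 376 steps: -35.3 kcal/mol, 39%; this step's class, 237 steps: -27.4 kcal/mol, 49%; a 1,5-shift of an acyl group between the two oxygens of an enol ester of a 1,3-dicarbonyl compound, 213 steps: +0.2 kcal/mol, 50%. On a next step of this step's class allow for 9 points to either side of the class's median: eight of ten or more of its steps lie within that.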